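Which bonds change in this step, between which labelled atoms, and which groups stand at those atoms? In the reactant, `N#Cc1ccc(/[N:7]=[CH:3]/[O:2][c:4]2ccccc2)cc1`, an aryl formimidate, O2 joins C3 to C4, the ring carbon of an unsubstituted phenyl group, and N7 bears a benzene ring with a cyano group para to N7. C3 bears a single hydrogen and no carbon substituent. The product, `N#Cc1ccc([N:7]([CH:3]=[O:2])[c:4]2ccccc2)cc1`, is a tertiary formamide: N7 bears the formyl carbon C3, the phenyl group through C4, and the cyano-substituted ring, and O2 is a terminal carbonyl oxygen on C3. The step drawn here, read from left to right, is a Chapman rearrangement. One bond is new on the product side: C4-N7, between the phenyl ring carbon and the nitrogen. One bond is gone: C4-O2, between that same ring carbon and the oxygen. Both ortho positions beside C4 carry hydrogen. The phenyl group leaves oxygen and ends on nitrogen: N7 has two carbon partners in the reactant and three in the product, while O2 has two carbon partners in the reactant and one in the product. C3-N7 drops to a single bond, and O2-C3 rises to a double bond. N7 has no hydrogen on either side, and no atom carries a formal charge in either molecule. The two structures contain the same atoms, and they are isomers. Everything here is at B3LYP-D3(BJ)/def2-SVP in the gas phase, the geometries and harmonic frequencies too; each reaction energy is the difference between the reactant and the product, each at its lowest located minimum: what the product side has, less what the reactant side has; throughout this class one molecule becomes another. A correction of +0.5 kcal/mol leads from this step's reaction energy of -17.6 kcal/mol in electronic energy to -17.1 kcal/mol with zero-point energy. The correction is a change in zero-point energy, the energy that every vibration keeps even at absolute zero: as many molecules leave as entered, and what changes is how stiff the vibrations are. Leaving the class aside and counting all 14,077 computed steps in which one molecule becomes another, none larger than 26 non-hydrogen atoms, around a median of 0.0 kcal/mol, four in five of the corrections lie from -0.9 kcal/mol to +1.8 kcal/mol; where no class is known, nothing is added to the electronic reaction energy; keep a margin of 1.8 kcal/mol. The 151 steps counted for this class have their median correction at +0.6 kcal/mol, and four in five of the corrections lie between +0.3 kcal/mol and +0.8 kcal/mol; this step's own correction lies inside that range. The class's rule gives a further step's reaction energy with zero-point energy as its electronic reaction energy plus 0.6 kcal/mol, give or take 0.3 kcal/mol (how far that range reaches from its median); such a margin covers the correction alone and says nothing of how accurate either reaction energy is. This step by the coarser rule: -17.6 kcal/mol unchanged, against -17.1 kcal/mol from the calculation, a gap of 0.5 kcal/mol, inside that rule's margin of 1.8 kcal/mol. The class's rule on this step: -17.6 kcal/mol plus 0.6 kcal/mol gives -17.0 kcal/mol, 0.1 kcal/mol from the computed -17.1 kcal/mol, inside the class's margin of 0.3 kcal/mol; on this step the class's rule is the closer of the two.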